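Student: In `[H]/N=[CH:3]/[CH2:6][C:9](=O)O`, which bonds have to change for the molecule to split into `C=C=N` and `O=CO`, and how does the splitting run?

Tutor: Look at the ring in which everything happens. The reacting atoms H3, C3, C6 and C9 form a ring of four atoms at the transition state. With labels the reaction is `[H]/N=[CH:3]/[CH2:6][C:9](=O)O>>N=[C:3]=[CH2:6].O=[CH:9]O`. In the reactant, C3 is the imine carbon and carries H3. C6 is the methylene carbon next to it. C9 is the carbon of the acid group, bonded to C6. H3 and C9 are the two ends that are still unconnected.

Now read off what the products demand. C3-H3 breaks. C9-H3 forms, and this turns the acid group into formic acid. C6-C9 breaks, which separates the two fragments. C6-C3 rises to a double bond, and what remains is the ketenimine.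

That leaves several things open. Do the hydrogen shift and the cleavage of the carbon chain happen in one go or in sequence? Where on the path does the transition state lie? How high is the climb?

We need two conventions for the walk. For the energies, the level is B3LYP-D3(BJ)/def2-SVP in the gas phase and the energies are given in electronic energy, unless something else is named; a barrier is counted from the minimum at the reactant end of the path. For the bonds, by bond order is meant the Wiberg bond order in the IAO basis.

Start near the reactant end and watch where H3 stands between its two carbons, and whether the acid group is still attached: 26% into the stretch of the path in which the bonds change, the electronic energy at B3LYP-D3(BJ)/def2-SVP in the gas phase stands at 88.2 kcal/mol above the minimum at the reactant end of the path; C9-H3 is 1.37 Å long (bond order 0.49), C3-H3 is 1.75 Å long (0.30), C6-C9 is 1.59 Å long (0.84). The top is close by, for the transition state lies at 33% of the stretch of the path in which the bonds change. The saddle point itself stands for a barrier of 90.8 kcal/mol in electronic energy above the minimum at the reactant end of the path at B3LYP-D3(BJ)/def2-SVP in the gas phase. A second energy evaluation on the same geometry yields a barrier of 92.7 kcal/mol in electronic energy above the minimum at the reactant end of the path at ωB97M-V/def2-TZVP//B3LYP-D3(BJ)/def2-SVP in the gas phase.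

What about the sequence of hydrogen shift and chain cleavage? The calculation finds that along the path C9-H3 changes before C6-C9. From the side of the carbon that gives up the hydrogen, along the path C3-H3 changes before C6-C9. To put a place on the chain cleavage, C6-C9 is half changed at 63% of the stretch of the path in which the bonds change.

Is there a resting place on the way? As for the form of the profile, the path has a single stage.

Finally go to the product end of the stretch. Look at the same three bonds again, above all at the link between the methylene carbon and the acid carbon, and note the energy: 99% into the stretch of the path in which the bonds change, the electronic energy at B3LYP-D3(BJ)/def2-SVP in the gas phase stands at 51.2 kcal/mol above the minimum at the reactant end of the path; C9-H3 is 1.11 Å long (bond order 0.89), C3-H3 is 2.44 Å long (0.00), C6-C9 is 2.19 Å long (0.16).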